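The reactant `CC[C@H]1[C@H:6]2[N:5]=[N:8][C@:7](C)([N:9]=[N:2]2)[C@@H]1[N+](=O)[O-]` is bicyclic, with two bridgehead carbons, C7 and C6, joined by three bridges of two atoms each. C7 carries a methyl group, and the carbon next to it in the ring carries a nitro group. C6 carries a hydrogen, and the carbon next to it in the ring carries an ethyl group. These two substituted carbons make up the carbon bridge. N8 and N5 make up one nitrogen bridge, with N8 on C7 and N5 on C6. N9 and N2 make up the other, with N9 on C7 and N2 on C6. Each nitrogen bridge is drawn with a double bond.

In this step, C7-N9 breaks and N2-C6 breaks. N9-N2 becomes the triple bond of `N#N`. C7-N8 rises to a double bond, C6-N5 rises to a double bond, and N5-N8 drops to a single bond. What remains is `CC[C@H]1C=NN=C(C)[C@@H]1[N+](=O)[O-]`, with a six-membered ring that still bears the nitro, methyl and ethyl groups.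

How high is the saddle point on the way from these bonds to those? Here barriers are counted from the reactant at its lowest located minimum; unless something else is named they are given in electronic energy, in the gas phase, at ωB97M-V/def2-TZVP//B3LYP-D3(BJ)/def2-SVP. For this step, the calculation finds a barrier in electronic energy above the reactant at its lowest located minimum at ωB97M-V/def2-TZVP//B3LYP-D3(BJ)/def2-SVP in the gas phase that comes to 11.9 kcal/mol.

What becomes of that figure once the zero-point energy of the vibrations is included? The step then has a barrier in electronic energy with zero-point energy above the reactant at its lowest located minimum at ωB97M-V/def2-TZVP//B3LYP-D3(BJ)/def2-SVP in the gas phase that comes to 10.1 kcal/mol. Going from electronic energy to electronic energy with zero-point energy at B3LYP-D3(BJ)/def2-SVP in the gas phase lowers the barrier, counted from the reactant at its lowest located minimum, by 1.8 kcal/mol.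

Where does enthalpy place the same saddle point? The computed step has a barrier in enthalpy above the reactant at its lowest located minimum at ωB97M-V/def2-TZVP//B3LYP-D3(BJ)/def2-SVP in the gas phase that comes to 10.3 kcal/mol. Going from electronic energy to enthalpy at B3LYP-D3(BJ)/def2-SVP in the gas phase lowers the barrier, counted from the reactant at its lowest located minimum, by 1.6 kcal/mol.

And free energy, with every vibration treated as harmonic? For the loss of the two carbon-nitrogen bonds, the calculation arrives at a barrier in free energy (harmonic, 1 atm) above the reactant at its lowest located minimum at ωB97M-V/def2-TZVP//B3LYP-D3(BJ)/def2-SVP in the gas phase that comes to 9.9 kcal/mol. Going from electronic energy to free energy (harmonic, 1 atm) at B3LYP-D3(BJ)/def2-SVP in the gas phase lowers the barrier, counted from the reactant at its lowest located minimum, by 2.0 kcal/mol.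

What happens when the soft vibrations are handled differently? In the treatment of low modes after Grimme, the entropy of each vibration lies between that of a harmonic oscillator and that of a free rotor, the softer the vibration the closer to the rotor, while zero-point energy and enthalpy stay harmonic. This treatment gives the step a barrier in free energy (low modes after Grimme, 1 atm) above the reactant at its lowest located minimum at ωB97M-V/def2-TZVP//B3LYP-D3(BJ)/def2-SVP in the gas phase that comes to 9.9 kcal/mol. Going from electronic energy to free energy (low modes after Grimme, 1 atm) at B3LYP-D3(BJ)/def2-SVP in the gas phase lowers the barrier, counted from the reactant at its lowest located minimum, by 2.0 kcal/mol.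

One choice remains open: the standard state, moved from a pressure to a concentration. With harmonic vibrations, the step then has a barrier in free energy (harmonic, 1 M) above the reactant at its lowest located minimum at ωB97M-V/def2-TZVP//B3LYP-D3(BJ)/def2-SVP in the gas phase that comes to 9.9 kcal/mol. With the low modes treated as above, the same saddle point has a barrier in free energy (low modes after Grimme, 1 M) above the reactant at its lowest located minimum at ωB97M-V/def2-TZVP//B3LYP-D3(BJ)/def2-SVP in the gas phase that comes to 9.9 kcal/mol.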